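On seeing `[H]/[N:5]=[CH:7]/C(=O)O` beside `O=[CH:9]O`, the forecaster thought of a ring of four reacting atoms, C9, H9, C7 and N5. The drawn structures fix what must change to give `O=C(O)[CH2:7][NH:5][C:9](=O)O`. N5-C9 forms, C7-H9 forms, and C9-H9 breaks.

How high should the barrier be? The forecaster reasoned that a four-centre exchange of a sigma bond with a pi bond would have poor orbital overlap. It reasoned that the bond from the formyl carbon to its hydrogen would be hard to give up. The forecaster thought that some polarity could help: the lone pair on nitrogen might attack the carbonyl carbon, and the hydrogen might then go over as a hydride to the imine carbon. It expected the acid group next to that carbon to sharpen its appetite for hydride. The forecaster also allowed for some attraction between the two acid-bearing reactants when it guessed the barrier.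

What should the ring look like? The forecaster argued that the hydride could only leave once the nitrogen lone pair had pushed on the carbonyl carbon, so it expected the new bond to nitrogen to be largely made. It expected the hydrogen to bridge the two carbons, so that its old bond should be markedly stretched. The forecaster concluded that such a transition state would be neither reactant-like nor product-like, and it guessed central.

Bond orders (Wiberg, IAO basis) and IAO charges are ours, at B3LYP-D3(BJ)/def2-SVP on the geometries of the RGD1 data set. The saddle point and the energies are that set's own: electronic energies at B3LYP-D3/TZVP in the gas phase, each side as the set optimised it, each molecule on its own. The set assigned the saddle point to this reaction with a trained classifier, and it reports no path followed from it at a DFT level.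

How long is the new bond to nitrogen? The optimised saddle point has an N5-C9 distance of 1.75 Å at the transition state. The forecast of 1.60 Å for N5-C9 came out 0.15 Å too short, which counts as a hit.

And the bond that breaks? The same structure shows a C9-H9 distance of 1.29 Å. For this length, the forecast of 1.45 Å for C9-H9 came out 0.16 Å too long. The other side of the bridge is a C7-H9 distance of 1.54 Å.

How far have the bonds come? In bond order, N5-C9 has made 48% of its change in bond order, and C9-H9 has made 43% of its change in bond order. N5-C9 and C9-H9 are about equally far along at the transition state. For the third bond, C7-H9 has made 31% of its change in bond order at the transition state. The imine bond has a bond order of 1.29 for C7-N5. Over the ring, the three forming and breaking bonds have made 41% of their change in bond order on average. On the position of the saddle point: the blind forecast that the transition state would be central holds: the saddle point is central.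

What do the two sides of the reaction give in energy? The calculation finds a -39.3 kcal/mol reaction energy. For the way back there is a 115.5 kcal/mol reverse barrier above the product.

How high is the climb, then? The forward direction has a barrier above the separate reactants that comes to 76.3 kcal/mol. The blind forecast of 70.0 kcal/mol for the barrier came out 6.3 kcal/mol too low.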